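The reactant `C1=NC[CH2:5][CH2:7][O:8]1` is a six-membered ring that holds one oxygen, one nitrogen and four carbons. C7 is a methylene carbon bonded to the ring oxygen O8 on one side and to the methylene carbon C5 on the other; H7 is one of the hydrogens on C7. C5 in turn is joined to the methylene carbon that carries the ring nitrogen. In the product `C(=N/C[CH3:5])/[O+:8]=[CH-:7]` the ring is open. The C5-C7 bond breaks, the C7-H7 bond breaks, and a new bond C5-H7 forms, so that C5 ends as the methyl carbon of an ethyl group on nitrogen. C7 keeps a single hydrogen and O8 as its only heavy neighbour, drawn with a formal negative charge on C7 and a formal positive charge on O8. At the saddle point the reacting atoms C5, C7 and H7 form a ring of three atoms.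

The saddle point and the minima on both sides of it were optimised at B3LYP-D3(BJ)/def2-SVP; every other level treated below is a single point on those structures. How high is the barrier for this hydrogen shift with ring opening, and how much does the number move from one level to another? A convention comes ahead of the energies: unless something else is named, an energy here is an electronic energy at B3LYP-D3(BJ)/def2-SVP in the gas phase, and a barrier is counted from the minimum at the reactant end of the path.

For the step as optimised, the calculation gives a barrier of 92.1 kcal/mol in electronic energy above the minimum at the reactant end of the path at B3LYP-D3(BJ)/def2-SVP in the gas phase. The energy change between the two ends is a reaction energy in electronic energy between the minima at the two ends of the path at B3LYP-D3(BJ)/def2-SVP in the gas phase that comes to 83.8 kcal/mol.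

What does the dispersion term contribute? With the term left out, the calculation gives a barrier of 92.5 kcal/mol in electronic energy above the minimum at the reactant end of the path at B3LYP/def2-SVP//B3LYP-D3(BJ)/def2-SVP in the gas phase. According to the calculation, at B3LYP-D3(BJ)/def2-SVP, in electronic energy, the D3(BJ) dispersion term moves the barrier, counted from the minimum at the reactant end of the path, by 0.4 kcal/mol, which counts as about the same. The corresponding energy change is a reaction energy in electronic energy between the minima at the two ends of the path at B3LYP/def2-SVP//B3LYP-D3(BJ)/def2-SVP in the gas phase that comes to 83.7 kcal/mol.

The remaining level differs in both its functional and its basis set. Here the calculation gives a barrier of 95.0 kcal/mol in electronic energy above the minimum at the reactant end of the path at M06-2X/def2-TZVP//B3LYP-D3(BJ)/def2-SVP in the gas phase, along with a reaction energy in electronic energy between the minima at the two ends of the path at M06-2X/def2-TZVP//B3LYP-D3(BJ)/def2-SVP in the gas phase that comes to 83.3 kcal/mol. As for the shift, set against B3LYP-D3(BJ)/def2-SVP, M06-2X/def2-TZVP//B3LYP-D3(BJ)/def2-SVP raises the barrier, counted from the minimum at the reactant end of the path, by 2.9 kcal/mol, both in electronic energy in the gas phase.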